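How do the barriers of the two reactions drawn below compare from one kind of energy to the next? `N[C:12](=[O:9])/[C:5](O)=[N:10]\O>>N[c:12]1[o:9][n:10](O)[c:5]1O` is the first reaction, and `C[C@@H]1[CH2:1][C@@H:7]1[O:13][CH2:3][CH3:14]>>C[C@H]([CH2:1][CH2:14][CH3:3])[CH:7]=[O:13]` is the second reaction. Each drawing holds one neutral molecule on the left and one neutral molecule on the right, and the labels mark the atoms whose bonds change.

The first reaction starts from a short open chain with two carbons at its centre. C12 carries an amino group and a doubly bonded oxygen, O9, and this end of the molecule is a primary amide. C5 stands next to C12, joined to it by a single bond, and bears a hydroxyl group and a double bond to N10. N10 carries a hydroxyl group of its own. The molecule has two carbons, two nitrogens and three oxygens, seven atoms apart from hydrogen, and four bonds to hydrogen: two on the amino nitrogen and one on each hydroxyl oxygen. O9 and N10 sit at the two ends of the stretch O9, C12, C5, N10. The change joins those two ends: N10-O9 forms, a new bond, and a ring closes. At the transition state the reacting atoms form a ring of four atoms. No bond breaks in this reaction. Three bonds change their order instead: C12-O9 drops to a single bond, C5-N10 drops to a single bond, and C5-C12 rises to a double bond. The product is a four-membered ring of C12, O9, N10 and C5. The amino group stays on C12, one hydroxyl group stays on C5, and the other stays on N10, which now has three neighbours. All four bonds to hydrogen stand on the same atoms at both ends of the arrow, and no hydrogen moves. New at the end are the ring itself, the link from oxygen to nitrogen inside it and the double bond between the two carbons; the carbonyl group of the amide is gone. Each barrier is counted from the minimum at the reactant end of the path; all stand at ωB97M-V/def2-TZVP on geometries from B3LYP-D3(BJ)/def2-SVP in the gas phase. A frequency calculation at B3LYP-D3(BJ)/def2-SVP gives the zero-point and thermal terms; the temperature is 298.15 K. The barrier of the first reaction, kind by kind, in kcal/mol: 91.4 (electronic energy), 89.6 (with zero-point energy), 89.4 (enthalpy), 90.2 (free energy, harmonic, 1 atm), 89.8 (free energy, low modes after Grimme, 1 M).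

The second reaction starts from a cyclopropane ring with two substituents. One ring carbon, unlabelled, carries a methyl group, C1 is the methylene of the ring, and C7 carries an ethoxy group through O13. The ethoxy group runs from O13 to C3, a methylene carbon, and on to C14, a methyl carbon, and H14 is one of the hydrogens on C14. The molecule is an ether with six carbons and one oxygen, again seven atoms apart from hydrogen, and twelve bonds to hydrogen, all of them on carbon. Two bonds form here, three break and one changes its order. C7-C1 breaks and the three-membered ring opens. C3-O13 breaks and the ethyl unit parts from the oxygen, and O13-C7 rises to a double bond. C14-C1 forms, which ties the ethyl unit to C1 through its other carbon. H14 moves inside the ethyl unit: C14-H14 breaks and C3-H14 forms. At the transition state the reacting atoms form a ring of six atoms, running through C14, C1, C7, O13, C3 and H14. The product is an open-chain aldehyde. C7 bears one hydrogen and the double bond to O13, and it stays joined to the carbon with the methyl group. That carbon keeps its bond to C1, and from C1 the chain runs on through C14 to C3. The bond between the two ethyl carbons stays in place, but their roles have swapped: C14 is a methyl carbon in the reactant and a methylene in the product, and C3 is a methylene bound to oxygen in the reactant and a methyl end holding the former H14 in the product. The count of bonds to hydrogen stays at twelve. What the product has and the reactant lacks is the aldehyde group and an unbranched three-carbon arm; the ring and the ether link are gone. The barrier of the second reaction, kind by kind, in kcal/mol: 95.7 (electronic energy), 90.5 (with zero-point energy), 90.6 (enthalpy), 90.9 (free energy, harmonic, 1 atm), 90.6 (free energy, low modes after Grimme, 1 M).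

Both drawings keep every atom they start with, and each has one species on either side of the arrow. A move of the standard state from 1 atm to 1 M changes neither free-energy barrier: one species goes in and one saddle point comes out in each reaction. What is left of the last step once the standard state is set aside, about -0.4 in the first reaction and about -0.2 kcal/mol in the second, is the low modes' treatment after Grimme.

The first reaction builds a four-membered ring out of an open chain, and the second reaction opens a three-membered ring into an open chain. A carbonyl group is lost in the first reaction and an aldehyde carbonyl appears in the second reaction. Among the atoms that change bonds, the first reaction has two carbons, a nitrogen and an oxygen, and the second reaction has four carbons, an oxygen and a hydrogen. With the hydrogens counted off the two drawings, one or more of the bonds that form or break in the second reaction end at a hydrogen atom, in the first reaction none does; both start from one molecule and end as one; the two are paired because their electronic barriers lie within 5.0 kcal/mol, their heavy atoms within three, they share no molecule and are not of one class. In electronic energy the second reaction's barrier is the higher by 4.3 kcal/mol; in free energy (low modes after Grimme, 1 M) the two lie within 1.0 kcal/mol of each other: the gap has closed to within that mark. Step by step, the first reaction's barrier less the second's changes by +3.4 with zero-point energy, by -0.3 on the way to enthalpy, by +0.5 on the way to free energy and by -0.1 kcal/mol in the last step: together +3.5 kcal/mol, from -4.3 kcal/mol in electronic energy to -0.8 kcal/mol in free energy (low modes after Grimme, 1 M); a plus raises the first reaction's barrier against the second's. No other step moves the gap as far as zero-point energy does; that step leads in 74 of every 100 pairs of this kind (a hydrogen at the changing bonds in one reaction alone; both from one molecule to one) drawn as this one is, computed alike, in which one step leads at all. Adding zero-point energy moves the second reaction's barrier by -5.2 and the first reaction's by -1.8 kcal/mol: the second reaction's step is the lower by 3.4 kcal/mol. The bond C14-H14 breaks in the second reaction and sits at the methyl end of the ethoxy group, next to C3. In the calculation, above 2,500 cm-1 the first reaction has four modes in the reactant and four at the saddle point, the second twelve and eleven; in both the first count equals the number of bonds to hydrogen atoms; the second reaction has one such mode fewer at its saddle point and one bond to hydrogen that breaks, C14-H14; the first reaction has none fewer and none that breaks. Split between the bonds to hydrogen and everything else, of the two zero-point steps the modes above 2,500 cm-1 give -0.2 in the first reaction and -3.7 kcal/mol in the second, 3.5 kcal/mol apart, the lower in the second reaction; all other modes together give -1.6 in the first and -1.5 kcal/mol in the second. In the present pair, where a hydrogen moves from one carbon to another in the second reaction alone, the zero-point step is the lower where a hydrogen is among the atoms whose bonds form or break, as in 79 of 100 pairs of this kind; here every pair of the kind is counted, whichever step leads, and only the two zero-point steps are compared. The modes above 2,500 cm-1 are the stretches of the bonds to hydrogen; in the second reaction the hydrogen whose bond breaks has no such stretch at the saddle point, and that stretch's zero-point energy comes off the barrier; of the 3.5 kcal/mol that the modes above 2,500 cm-1 put between the two zero-point steps, all other modes together take back 0.1 kcal/mol.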